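`[Pd+:6](<-[P:1](C(C)(C)C)(C(C)(C)C)C)(<-[OH:2][B-:4]([c:5]1ccc(cc1)F)(O)O)[c:3]1cc2ccccc2n(c1=O)Cc1n(CCCCF)c2c(cccc2)n1`

P1 stays on Pd6, and so does C3. O2 stays on B4. That holds on both sides of the step. Here it is: `[Pd+:6](<-[P:1](C(C)(C)C)(C(C)(C)C)C)(<-[OH:2][B-:4]([c:5]1ccc(cc1)F)(O)O)[c:3]1cc2ccccc2n(c1=O)Cc1n(CCCCF)c2c(cccc2)n1>>[Pd:6](<-[OH:2][B:4](O)O)(<-[P:1](C)(C(C)(C)C)C(C)(C)C)([c:3]1c(=O)n(c2ccccc2c1)Cc1n(c2ccccc2n1)CCCCF)[c:5]1ccc(cc1)F`. The change drawn is a transmetalation from boron to palladium. I read the metal first. Pd6 carries di-tert-butylmethylphosphine through P1. C3 belongs to the quinolinone ring, and its nitrogen carries the benzimidazole arm with the fluorobutyl chain. Pd6 is drawn with a positive charge, and B4 with a negative one. At the start C5 is bound to B4 and already reaches the fourth site on Pd6. B4 also holds O2 and two hydroxyl groups. The energies and structures come from OrbMol v2, a neural network potential. I start with the forecast made from the drawing alone.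

The forecaster saw a cationic, square-planar metal with the aryl group already leaning onto it, and judged that little reorganisation was needed. The ipso carbon was to slide from boron to the metal, while the boronate relaxed toward a neutral trigonal boric acid still attached through O2. The forecaster traced the barrier mainly to stretching the carbon-boron bond and reshaping the boron centre. The para fluorine was thought to trim the carbon's nucleophilicity a little, though the metal was strongly electrophilic, and the phosphine opposite C5 and the large ligands were thought to add mild resistance. Cancelling the separated charges in the gas phase and trading a weak boron-aryl bond for a strong metal-aryl bond pointed to a clearly downhill step, limited somewhat by the weak oxygen contact opposite C3. The saddle point was placed early to central, with the metal-carbon contact already short at the start.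

The potential approximates ωB97M-V/def2-TZVPD. Now the calculation. The zero is the first minimum, in gas-phase electronic energy. I find a saddle point 6.3 kcal/mol above the start. The path was followed from one initial conformer. The guess for the barrier, 10.0 kcal/mol, lay 3.7 kcal/mol too high. The second minimum sits 11.6 kcal/mol below the first. The forecast of -20.0 kcal/mol for the end minus the start lay 8.4 kcal/mol too low. I also get a return barrier of 17.9 kcal/mol. Now the bonds. The bond Pd6-C5 is completed, and C5-B4 is lost. At the transition state Pd6-C5 stands at 2.17 Å; it is 2.33 Å at the start and 2.03 Å at the end. The guess of 2.22 Å for the forming bond at the transition state came out 0.05 Å too long. C5-B4 is 1.67 Å at the start and 1.95 Å at the transition state. The forecast of 1.90 Å for the breaking bond at the saddle point ended up 0.05 Å too short. At the start B4-O2 is 1.59 Å, at the transition state 1.50 Å, at the end 1.40 Å. At the start Pd6-O2 is 2.10 Å, at the transition state 2.13 Å. Now the shape. Around Pd6, C5 faces P1 and O2 faces C3 at the transition state. The angle C5-Pd6-O2 reads 77° at the transition state, against 70° at the start and 88° at the end. The angle C3-Pd6-O2 goes from 162° through 162° at the saddle to 156°. The sum of the three oxygen-boron-oxygen angles at B4 goes from 329° at the start to 341° in the transition structure and to 360° at the end. I mark one limit. Only this step of the cycle was computed.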